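Where between its two ends does the saddle point of `COC[C:7]#[N+:4][N-:8][C:2]1=[C:10]([CH3:3])CCC1>>COC/[CH:7]=[N:4]/[N:8]=[C:2]1/CCC[C:10]1=[CH2:3]` lie, and what does it cost to reach it? The step drawn here, read from left to right, is a [1,6] shift of hydrogen from a methyl group, cis to the dipole on the far carbon of the vinyl group, to the nitrile carbon of an N-vinyl nitrile imine, giving an azine. This shift is one of two rival steps of this nitrile imine, and this calculation does not show it to beat the other, ring closure to a 4H-pyrazole.

The drawing fixes the bookkeeping. In the reactant, a five-membered carbon ring carries a double bond between C2 and C10. C10 bears the methyl group, with its carbon C3 and the migrating hydrogen H3. C2 bears N8, which is joined to N4, and N4 is joined by a triple bond to C7. C7 carries a methoxymethyl group. N4 has a formal positive charge and N8 a formal negative one. Two bonds are drawn as made or broken: H3-C7 forms and H3-C3 breaks. The chain between C3 and C7 is redrawn: C3-C10 rises to a double bond, C10-C2 drops to a single bond, C2-N8 rises to a double bond, and N4-C7, drawn triple, is drawn double in the product.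

Three questions are open. How far has each of the two bonds to H3 come at the transition state? Do the redrawn bonds of the chain change in the same stage? What charge does H3 carry on its way?

Here, by bond order is meant the Wiberg bond order in the IAO basis, by charge the IAO charge, at B3LYP-D3(BJ)/def2-SVP. The optimised transition state has a single imaginary frequency of 1313i cm-1 and lengths of 1.35 Å for H3-C7 and 1.37 Å for H3-C3 at the transition state. The path runs from an H3-C3 distance of 1.11 Å at the reactant end of the path to an H3-C7 distance of 1.10 Å at the product end of the path. H3 is held by an H3-C7 bond order of 0.45 at the transition state and an H3-C3 bond order of 0.47. H3-C7 has made 49% of its change in bond order, and H3-C3 has made 51% of its change in bond order. At the transition state, H3-C3 and H3-C7 are about equally far along, and the saddle point is central.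

Along the carbon part of the chain, the saddle point carries a C3-C10 bond order of 1.29 at the transition state, a C2-N8 bond order of 1.31 and a C10-C2 bond order of 1.45. The nitrogen part has an N4-C7 bond order of 1.93 and an N4-N8 bond order of 1.37. Along the path the bonds change in one stage. The migrating hydrogen carries 0.13 e on H3 at the reactant end of the path and 0.13 e on H3 at the transition state.

The cost remains to be stated, and what follows is electronic energy at ωB97M-V/def2-TZVP on geometries from B3LYP-D3(BJ)/def2-SVP in the gas phase, with each barrier counted from the reactant at its lowest located minimum, wherever nothing else is named. Reaching this saddle point means crossing a barrier that comes to 28.7 kcal/mol in electronic energy above the reactant at its lowest located minimum at ωB97M-V/def2-TZVP//B3LYP-D3(BJ)/def2-SVP in the gas phase. The path closes with a reaction energy of -24.4 kcal/mol in electronic energy between the reactant and the product, each at its lowest located minimum at ωB97M-V/def2-TZVP//B3LYP-D3(BJ)/def2-SVP in the gas phase.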